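Propene and a hydroxy-substituted acrylamide combine into one molecule: `C=[C:8](O)[C:2](N)=O.C[CH:9]=[CH2:1]>>C=[C:8](O)[CH:9](C)[CH2:1][C:2](N)=O`. How high is the barrier of this step, and which of the two new carbon-carbon bonds, C1-C2 or C9-C8, is further along at the transition state? The convention for the answer is this: barriers are counted from the separate reactants, each as the data set optimised it on its own; unless something else is named they are given in electronic energy, in the gas phase, at B3LYP-D3/TZVP. The saddle point and the energies, at B3LYP-D3/TZVP, come from the RGD1 data set, which assigned the saddle point to this reaction with a trained classifier and reports no path followed from it at a DFT level; ours, on the data set's geometries, are the bond orders and charges, at B3LYP-D3(BJ)/def2-SVP.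

Which bonds change? In the amide reactant `C=[C:8](O)[C:2](N)=O`, C8 carries the hydroxyl group and a methylene end, and it is bonded to C2, the carbon of the amide group. In propene `C[CH:9]=[CH2:1]`, C1 is the methylene end and C9 carries the methyl group. In the product `C=[C:8](O)[CH:9](C)[CH2:1][C:2](N)=O`, C9 and C1 stand between C8 and C2. So C2-C8 breaks, C9-C8 forms, C1-C2 forms, and C9-C1 drops to a single bond.

What kind of transition state is this? The four reacting atoms C1, C2, C8 and C9 make a ring of four atoms, in which one single bond and one double bond are exchanged for two new single bonds.

How high should such a barrier be? The forecaster reasoned that a four-centre exchange of this kind is electronically disfavoured, so it expected a barrier above those of ordinary pericyclic additions. The forecaster thought that unequal progress of the two new bonds would take some of that penalty away. For this case the calculation gives a barrier of 79.9 kcal/mol in electronic energy at B3LYP-D3/TZVP in the gas phase (above the separate reactants, each as the data set optimised it on its own). On the height of the barrier: the blind forecast of 52.0 kcal/mol for the barrier in electronic energy at B3LYP-D3/TZVP in the gas phase (above the separate reactants, each as the data set optimised it on its own) lies 27.9 kcal/mol under the calculated value.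

What does the step return? The product has one carbon-carbon double bond where the two reactants have two. The calculation gives a -23.4 kcal/mol reaction energy in electronic energy at B3LYP-D3/TZVP in the gas phase (between the molecules of the two sides, each as the data set optimised it on its own). For the back reaction it gives a reverse barrier in electronic energy at B3LYP-D3/TZVP in the gas phase (above the product as the data set optimised it on its own) that comes to 103.4 kcal/mol.

Which of the two new bonds has changed further at the saddle point? The forecaster argued that C2 should be electrophilic, and that the terminal carbon of propene would therefore approach it readily. It reasoned that positive character would then build at C9, where the methyl group should stabilise it, and that C8 would reach toward C9 across a wider gap. From this the forecaster expected C1-C2 to be the tighter of the two contacts.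

A word on the measure used: the bond orders are of Wiberg's kind, in the IAO basis and the charges are IAO charges, at B3LYP-D3(BJ)/def2-SVP on the data set's geometries. On the two distances, C9-C8 at the transition state, 2.17 Å, is longer than C1-C2, 1.63 Å. On the C9-C8 distance: the blind forecast of 2.35 Å for C9-C8 at the transition state is 0.18 Å longer than the calculated value. On the C1-C2 distance: the forecast of 2.15 Å for C1-C2 is 0.52 Å longer than the calculated value.

How far has each new bond come? In bond order, C1-C2 has made 79% of its change in bond order, and C9-C8 has made 29% of its change in bond order. The double bond of propene appears as C9-C1 with a bond order of 1.13. For the amide carbon and the methylene end of propene the calculation gives a charge of 0.41 e on C2 and a charge of -0.31 e on C1.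

What of the breaking bond? The saddle point shows a C2-C8 distance of 1.75 Å, and C2-C8 has made 32% of its change in bond order. Set beside the bond to propene, at the transition state, C1-C2 is further along than C2-C8.

How evenly do the bonds share the change? The calculation gives a synchronicity of 0.65 at the transition state, and on average the three forming and breaking bonds stand at 47% of their change in bond order at the transition state.

In short: a barrier of 79.9 kcal/mol in electronic energy at B3LYP-D3/TZVP in the gas phase (above the separate reactants, each as the data set optimised it on its own); C1-C2 further along than C9-C8 at the transition state.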